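`C[CH2:1][OH:7].FC(F)[C:8](C1OCCO1)=[O:2]`

What does replacing the 2-chlorophenyl group on C8 by the 1,3-dioxolan-2-yl group do to the barrier and the transition state of the double hydrogen transfer from ethanol to a difluoromethyl ketone?

The 1,3-dioxolan-2-yl member is drawn as `C[CH2:1][OH:7].FC(F)[C:8](C1OCCO1)=[O:2]>>C[CH:1]=[O:7].FC(F)[C@@H:8](C1OCCO1)[OH:2]`. Its ketone carbon C8 carries the oxygen O2, a difluoromethyl group and the ring carbon that stands between two ring oxygens. The other member has the ketone `FC(F)[C:8](c1ccccc1Cl)=[O:2]`, where an aromatic ring with a neighbouring chlorine takes the place of that group on C8. Ethanol, `C[CH2:1][OH:7]`, is the partner in both. In the same step, H1 passes from C1 to C8 and H7 passes from O7 to O2. H1-C8 and H7-O2 form, H1-C1 and O7-H7 break, C1-O7 rises to a double bond and C8-O2 drops to a single bond. The varied group therefore stands directly on an atom that receives a new bond.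

From the structures the forecaster reasoned that the barrier would depend mainly on how electrophilic C8 is and on what the ketone would give up as C8 turned tetrahedral. The forecaster expected the 1,3-dioxolan-2-yl group to withdraw electron density through the sigma framework and to sharpen the electrophilicity of C8. It reasoned that this group would not conjugate with the carbonyl, so that nothing would be lost at C8. The 2-chlorophenyl group should conjugate with its carbonyl, and that conjugation should be partly sacrificed on the way to the transition state. The forecaster thought the inductive pull of the chlorine would only partly compensate. The forecaster therefore expected the 1,3-dioxolan-2-yl member to have the lower barrier, and it guessed a gap between the two.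

The level is ωB97M-V/def2-TZVP//B3LYP-D3(BJ)/def2-SVP in the gas phase, the energies are given in electronic energy and a barrier is counted from the separated molecules, unless something else is named. The blind forecast that the 1,3-dioxolan-2-yl member would have the lower barrier holds: the barrier in electronic energy above the separated molecules at ωB97M-V/def2-TZVP//B3LYP-D3(BJ)/def2-SVP in the gas phase for the 1,3-dioxolan-2-yl member, 19.8 kcal/mol, is lower than that for the 2-chlorophenyl member, 23.5 kcal/mol. On the size of the gap, the blind forecast of 3.0 kcal/mol for the gap by which the 1,3-dioxolan-2-yl member would lie below the other, both barriers taken in electronic energy above the separated molecules at ωB97M-V/def2-TZVP//B3LYP-D3(BJ)/def2-SVP in the gas phase, came out 0.7 kcal/mol too small, which counts as a hit. Between the two members, the barrier in electronic energy above the separated molecules at ωB97M-V/def2-TZVP//B3LYP-D3(BJ)/def2-SVP in the gas phase of the 1,3-dioxolan-2-yl member lies 3.7 kcal/mol below that of the 2-chlorophenyl member.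

Turning to the transition states, by bond order is meant the Wiberg bond order in the IAO basis, at B3LYP-D3(BJ)/def2-SVP. The transition state is central in both members.

The group stands on C8. The next bonds to ask about are H1-C8 and its partner H1-C1. At the transition state of the 1,3-dioxolan-2-yl member, H1-C1 and H1-C8 are about equally far along, and at the transition state of the 2-chlorophenyl member, H1-C1 and H1-C8 are about equally far along.

Then comes the passage of H7 from O7 to O2. At the transition state of the 1,3-dioxolan-2-yl member, H7-O2 and O7-H7 are about equally far along, and at the transition state of the 2-chlorophenyl member, H7-O2 and O7-H7 are about equally far along.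

Set side by side, the two members are about the same in the H1-C8 distance, the H7-O2 distance, the H1-C1 distance, the O7-H7 distance, the mean share of their change in bond order that the four forming and breaking bonds have made and the synchronicity, all at the transition state.

At the end of the step, the reaction energy in electronic energy between the separate, relaxed molecules of the two sides at ωB97M-V/def2-TZVP//B3LYP-D3(BJ)/def2-SVP in the gas phase for the 2-chlorophenyl member, -7.3 kcal/mol, is higher than that for the 1,3-dioxolan-2-yl member, -10.1 kcal/mol.

Back at the barriers, the barrier in electronic energy above the separated molecules at B3LYP-D3(BJ)/def2-SVP in the gas phase for the 1,3-dioxolan-2-yl member, 9.5 kcal/mol, is lower than that for the 2-chlorophenyl member, 14.0 kcal/mol.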